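Start with the labelled reactant, `CCOc1ccccc1-[c:3]1[n:8][n:4][n:2](C)[n:5]1`. Its ring has five atoms, one carbon and four nitrogens. C3 carries a phenyl ring with an ethoxy group in the ortho position, and N2 carries a methyl group. N8 and N4 carry no substituent. The reaction as drawn is `CCOc1ccccc1-[c:3]1[n:8][n:4][n:2](C)[n:5]1>>CCOc1ccccc1[C:3]#[N+:5][N-:2]C.[N:8]#[N:4]`.

The step drawn here, read from left to right, is a loss of dinitrogen from a 2,5-disubstituted tetrazole to a nitrile imine.

Two ring bonds break, C3-N8 and N2-N4. N8 and N4 leave as `[N:8]#[N:4]`, and C3, N5 and N2 stay in the chain of `CCOc1ccccc1[C:3]#[N+:5][N-:2]C`. As drawn, C3-N5 and N4-N8 are both triple bonds on the product side.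

The forecaster judged that the triple bond of the leaving dinitrogen should be the driving force. It argued that the price would be breaking up a stable ring and creating a high-energy dipole. The forecaster expected the aryl, ethoxy and methyl groups to lower the barrier somewhat. It reasoned that they could not remove the cost of opening the ring. The forecaster reasoned that the nitrile imine would stay far less stable than the ring even with dinitrogen released, so the step should be clearly uphill.

One convention before the numbers: what follows is electronic energy at ωB97M-V/def2-TZVP on geometries from B3LYP-D3(BJ)/def2-SVP in the gas phase wherever nothing else is named, with each barrier counted from the reactant at its lowest located minimum.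

The saddle point comes with a 50.3 kcal/mol barrier in electronic energy above the reactant at its lowest located minimum at ωB97M-V/def2-TZVP//B3LYP-D3(BJ)/def2-SVP in the gas phase. On the height of this climb, the blind forecast of 41.0 kcal/mol for the barrier in electronic energy above the reactant at its lowest located minimum at ωB97M-V/def2-TZVP//B3LYP-D3(BJ)/def2-SVP in the gas phase came out 9.3 kcal/mol too low.

Now the kinds of energy, one at a time. Zero-point energy is the vibrational energy a molecule keeps even in its lowest state. With that term included, the calculation has a 46.8 kcal/mol barrier in electronic energy with zero-point energy above the reactant at its lowest located minimum at ωB97M-V/def2-TZVP//B3LYP-D3(BJ)/def2-SVP in the gas phase. Enthalpy comes next, with a 47.3 kcal/mol barrier in enthalpy above the reactant at its lowest located minimum at ωB97M-V/def2-TZVP//B3LYP-D3(BJ)/def2-SVP in the gas phase. Then free energy, where the saddle point stands at a 46.2 kcal/mol barrier in free energy (harmonic, 1 atm) above the reactant at its lowest located minimum at ωB97M-V/def2-TZVP//B3LYP-D3(BJ)/def2-SVP in the gas phase. Written as a shift, going from electronic energy to free energy (harmonic, 1 atm) at B3LYP-D3(BJ)/def2-SVP in the gas phase lowers the barrier, counted from the reactant at its lowest located minimum, by 4.1 kcal/mol. Treating the low modes separately brings a 46.3 kcal/mol barrier in free energy (low modes after Grimme, 1 atm) above the reactant at its lowest located minimum at ωB97M-V/def2-TZVP//B3LYP-D3(BJ)/def2-SVP in the gas phase.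

The standard state is the remaining switch. The harmonic treatment there has a 46.2 kcal/mol barrier in free energy (harmonic, 1 M) above the reactant at its lowest located minimum at ωB97M-V/def2-TZVP//B3LYP-D3(BJ)/def2-SVP in the gas phase. With the low modes treated, the computed value is a 46.3 kcal/mol barrier in free energy (low modes after Grimme, 1 M) above the reactant at its lowest located minimum at ωB97M-V/def2-TZVP//B3LYP-D3(BJ)/def2-SVP in the gas phase.

The starting point of the count can be varied too. The reactant end of the path is a minimum of its own. From it, the saddle point carries a 48.9 kcal/mol barrier in electronic energy above the minimum at the reactant end of the path at ωB97M-V/def2-TZVP//B3LYP-D3(BJ)/def2-SVP in the gas phase.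

Now where the step leads. The path ends on a 22.1 kcal/mol reaction energy in electronic energy between the minima at the two ends of the path at ωB97M-V/def2-TZVP//B3LYP-D3(BJ)/def2-SVP in the gas phase. The calculation also has a 20.7 kcal/mol reaction energy in electronic energy between the minima at the two ends of the path at B3LYP-D3(BJ)/def2-SVP in the gas phase. The two sides show a 25.0 kcal/mol reaction energy in electronic energy between the separate, relaxed molecules of the two sides at ωB97M-V/def2-TZVP//B3LYP-D3(BJ)/def2-SVP in the gas phase. The blind forecast of 21.0 kcal/mol for the reaction energy in electronic energy between the separate, relaxed molecules of the two sides at ωB97M-V/def2-TZVP//B3LYP-D3(BJ)/def2-SVP in the gas phase came out 4.0 kcal/mol too low.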